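Question: for the fragmentation `C=[C:5]([CH3:4])[C:2](C)(C)[O:9]N>>C=[C:5]=[C:2](C)C.N[O:9][CH3:4]`, what would be forecast from the structures alone for the barrier, for the lengths of the two breaking bonds and for the position of the transition state, and what does the calculation give for each?

The forecaster thought at once of a four-centre fragmentation with a very costly transition state. It reasoned that the ring of reacting atoms would be tight and that a strong bond between a vinylic carbon and a methyl group would have to give. The forecaster pictured the migrating methyl carbon caught between its two partners in a poor arrangement, and it argued that handing over an alkyl group should cost a great deal. The forecaster assumed some relief from the tertiary, allylic carbon that carries the oxygen, and it judged the aminooxy group a tolerable leaving group. The barrier was therefore expected to be very high, pushed up by the strength of the vinylic methyl bond in the forecaster's view. The forecaster inferred that the bond from the tertiary carbon to oxygen should be stretched well beyond its bonded length. The bond from the methyl carbon to the vinylic carbon was expected to be markedly stretched as well, with the methyl group flattening between its partners. The forecaster concluded that the transition state would be late, since it thought the products costly and the breaking bonds strongly stretched.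

The drawn structures set the frame. In the reactant `C=[C:5]([CH3:4])[C:2](C)(C)[O:9]N`, the methyl carbon C4 sits on C5, and C5 is bonded to C2, which carries O9. In the products `C=[C:5]=[C:2](C)C` and `N[O:9][CH3:4]`, C4 is bonded to O9. Between the two pictures C4-O9 forms, C4-C5 breaks, C2-O9 breaks, and C2-C5 rises to a double bond. At the transition state the reacting atoms form a ring of four atoms.

Bond orders (Wiberg, IAO basis) and IAO charges are ours, at B3LYP-D3(BJ)/def2-SVP on the geometries of the RGD1 data set. The saddle point and the energies are that set's own: electronic energies at B3LYP-D3/TZVP in the gas phase, each side as the set optimised it, each molecule on its own. The set assigned the saddle point to this reaction with a trained classifier, and it reports no path followed from it at a DFT level.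

The geometry comes before the energies. The optimised saddle point has C4-C5 measuring 2.28 Å at the transition state. On this bond, the forecast of 2.10 Å for C4-C5 is 0.18 Å shorter than the calculated value. The bond from the tertiary carbon to oxygen appears as C2-O9 measuring 1.96 Å. The forecast of 2.40 Å for C2-O9 is 0.44 Å longer than the calculated value. The new bond is found as C4-O9 measuring 2.02 Å.

Next the bond orders, which say how far each bond has changed in this one picture. For the two breaking bonds, C4-C5 has made 60% of its change in bond order, and C2-O9 has made 60% of its change in bond order. For the forming bond, C4-O9 has made 45% of its change in bond order. The bond inside the allene framework shows up as C2-C5 with a bond order of 1.41. Over the whole set, on average the three forming and breaking bonds stand at 55% of their change in bond order. As to where the saddle point stands: the blind forecast that the transition state would be late does not hold: the transition state is central.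

Now the energies. The products lie at a reaction energy of 35.5 kcal/mol. For the back reaction there is a reverse barrier of 63.8 kcal/mol above the separate products. In the forward direction the calculation gives a barrier of 99.2 kcal/mol above the reactant. Against that figure, the blind forecast of 102.0 kcal/mol for the barrier lies 2.8 kcal/mol over the calculated value.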